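I start with the groups on the reacting atoms in `C/[N:3]=[CH:6]\C.O[CH2:1][CH2:2][NH2:7]>>C[N:3]([C@@H:6](C)[NH2+:7][CH2-:2])[CH2:1]O`. Partner A is `[NH2:7][CH2:2][CH2:1]O`, which bears C1, C2 and N7, and partner B is `C/[CH:6]=[N:3]\C`, which bears N3 and C6. C1 carries the hydroxyl group. C2 carries the amine nitrogen N7. C6 carries a methyl group and a hydrogen. N3 carries a methyl group, and it shares a double bond with C6. Now I read across the arrow. C1-N3 forms. N7-C6 forms. C1-C2 breaks. C6-N3 drops to a single bond. In the product C2 bears N7 and two hydrogens, with a formal negative charge, and N7 bears a formal positive charge.

What would someone reason from this alone? The forecaster reasoned that nothing in the structures would help. It expected no conjugation to spread the negative charge on C2. It expected the barrier to pay for that bare charge. The forecaster reasoned that an amine nitrogen should add easily to an imine carbon. It expected N7-C6 to run far toward completion at the transition state. The forecaster judged that C1-N3 could form only as C1-C2 broke, and it judged that breaking to be the expensive part. It expected C1-N3 to lag behind. The forecaster concluded that N7-C6 should be the bond further along.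

I go to the saddle point. Partner A starts with a C1-C2 distance of 1.53 Å at the reactant end of the path. The optimised structure has lengths of 1.89 Å for C1-N3 and 2.25 Å for N7-C6 and 2.46 Å for C1-C2 at the transition state. The forecast of 2.05 Å for C1-N3 came out 0.16 Å too long. The forecast of 1.60 Å for N7-C6 came out 0.65 Å too short. What motion carries the system across? The structure has a single imaginary frequency of 577i cm-1, and C1-N3 makes up 83% of the stretching of the three forming and breaking bonds in the imaginary mode.

I fix my measure now: by bond order is meant the Wiberg bond order in the IAO basis, by charge the IAO charge, at B3LYP-D3(BJ)/def2-SVP. On that measure, C1-N3 has made 55% of its change in bond order at the transition state. For the bond to C6, N7-C6 has made 30% of its change in bond order. For the breaking bond, C1-C2 has made 69% of its change in bond order. The blind forecast that N7-C6 would be further along than C1-N3 at the transition state does not hold: C1-N3 is further along than N7-C6 at the transition state. Now the sequence: along the path C1-C2 changes before N7-C6. On average the three forming and breaking bonds stand at 51% of their change in bond order at the transition state, and the transition state is central. Along the path the bonds change in one stage.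

Which partner gives electrons? Partner A has given up 0.09 e of charge at the transition state, and partner B has taken up 0.09 e of charge at the transition state.

Now the height. Barriers are counted from the separated molecules; unless something else is named they are given in electronic energy, in the gas phase, at ωB97M-V/def2-TZVP//B3LYP-D3(BJ)/def2-SVP. The calculation gives a barrier in electronic energy above the separated molecules at ωB97M-V/def2-TZVP//B3LYP-D3(BJ)/def2-SVP in the gas phase that comes to 99.4 kcal/mol. The blind forecast of 70.0 kcal/mol for the barrier in electronic energy above the separated molecules at ωB97M-V/def2-TZVP//B3LYP-D3(BJ)/def2-SVP in the gas phase came out 29.4 kcal/mol too low. What does it cost to bend each partner into shape? The 90.2 kcal/mol of electronic energy to distort partner A, the 5.8 kcal/mol of electronic energy to distort partner B and the electronic interaction energy of -9.5 kcal/mol between them add up to the barrier of 86.5 kcal/mol in electronic energy above the separated molecules at B3LYP-D3(BJ)/def2-SVP in the gas phase.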